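`Clc1ccc([CH:9]=[N+:2]=[N-:6])cc1.C[C:5]#[C:7]C>>C[C:5]1=[C:7](C)[N:6]=[N:2][C@@H:9]1c1ccc(Cl)cc1`

`C[CH:9]=[N+:2]=[N-:6].C[C:5]#[C:7]C>>C[C@@H:9]1[N:2]=[N:6][C:7](C)=[C:5]1C`

Taken from left to right as drawn, each of the two reactions is a 1,3-dipolar cycloaddition of a diazo compound to an alkyne.

Same in both: the alkyne on the left-hand side, C5 triple-bonded to C7, with a methyl group on each of these two carbons. Its partner in both is a diazo compound with the chain C9, N2, N6, formal plus charge on N2, formal minus charge on N6. For the 4-chlorophenyl member that partner is `[N-:6]=[N+:2]=[CH:9]c1ccc(Cl)cc1`; for the methyl member it is `C[CH:9]=[N+:2]=[N-:6]`. The right-hand side of each reaction is one neutral molecule, `C[C:7]1=[C:5](C)[C@@H:9](c2ccc(Cl)cc2)[N:2]=[N:6]1` for the 4-chlorophenyl member and `C[C:7]1=[C:5](C)[C@H:9](C)[N:2]=[N:6]1` for the methyl member, with a ring of five atoms running C9, N2, N6, C7, C5 and back to C9.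

New on the right, in both: C9-C5 forms and N6-C7 forms. C5-C7 is drawn triple on the left and double on the right. C9-N2 drops to a single bond. The two formal charges are gone.

The one group changed is the one on C9: 4-chlorophenyl in one member, methyl in the other. On both sides it sits directly on C9, an atom whose bonds change. In the 4-chlorophenyl group, the chlorine stands on the ring carbon opposite the one bonded to C9.

Structures are not part of the comparison: reactants and products are those optimised at B3LYP-D3(BJ)/def2-SVP for both levels; only the level changes; the reaction energies stay electronic and in the gas phase; for both members the reaction energy is taken between the separate, relaxed molecules of the two sides, right-hand side less left-hand side; two reaction energies within 1.0 kcal/mol of each other are too close to call; otherwise the more negative one is named as the lower.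

The reaction energies at B3LYP-D3(BJ)/def2-SVP are -48.1 kcal/mol (the 4-chlorophenyl member) and -54.4 kcal/mol (the methyl member); the two differ by 6.3 kcal/mol, with the methyl member the lower.

The 4-chlorophenyl member's reaction energy at ωB97M-V/def2-TZVP amounts to -52.7 kcal/mol, the methyl member's to -57.9 kcal/mol; the two differ by 5.2 kcal/mol, with the methyl member the lower.

The difference, the methyl member's reaction energy less the 4-chlorophenyl member's, is itself a reaction energy: that of a formal exchange, the methyl member's reaction run forwards and the 4-chlorophenyl member's run backwards.

The step from B3LYP-D3(BJ)/def2-SVP to ωB97M-V/def2-TZVP changes the reaction energy of the 4-chlorophenyl member by -4.6 kcal/mol and that of the methyl member by -3.5 kcal/mol; the difference was -6.3 kcal/mol and becomes -5.2 kcal/mol: a change of 1.1 kcal/mol.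

From 491 reactions of this class 566 pairs were formed and counted: by size, reaction energies shift by 2.5 kcal/mol in the median and differences change by 0.5 kcal/mol; eight in ten differences change by no more than 1.4 kcal/mol; ranking is possible at B3LYP-D3(BJ)/def2-SVP for 448 pairs: at ωB97M-V/def2-TZVP the ranking comes out the same in 405, opposite in 11, too close to call in 32; this pair was itself counted for the class.

For one more pair from the class, no correction is applied: the difference at B3LYP-D3(BJ)/def2-SVP is taken over at ωB97M-V/def2-TZVP, and eight times out of ten that misses by 1.4 kcal/mol or less; the lower member stays the lower in 405 of 448 pairs that can be ranked; a difference changes by 0.5 kcal/mol in the median, a reaction energy on its own shifts by 2.5 kcal/mol: at least twice as much; the counts compare one setting with the other and give no verdict on either level.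

In this pair the difference changes by 1.1 kcal/mol, within the rule's 1.4 kcal/mol; at B3LYP-D3(BJ)/def2-SVP as at ωB97M-V/def2-TZVP, the lower reaction energy belongs to the methyl member.

How often such an estimate holds was counted on some computed cases of the class; for further cases it may hold less often.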